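What could the forecaster see, and what was hidden from it? It saw the two structures, `N#C[C@@H:3]([OH:4])[CH:8]=[O:6]` and `N#C[C:3](=[O:4])[CH2:8][OH:6]`, the list of bonds that change, and the method to be used. It saw no number of the calculation.

What do the drawings alone settle? Two hydrogens change places. H3 sits on C3 in the reactant and on C8 in the product: C3-H3 breaks and C8-H3 forms. H4 sits on O4 in the reactant and on O6 in the product: O4-H4 breaks and O6-H4 forms. O4-C3 rises to a double bond, and C8-O6 drops to a single bond. A cyano group stands on C3 throughout. The reacting atoms form a ring of six atoms at the transition state.

How did the reasoning go from there? The forecaster pictured both hydrogens moving in one event, H3 across the two carbons and H4 across the two oxygens. It reasoned that the two bent bridges would be costly to build, so the barrier should stand above that of a simple proton transfer. The forecaster judged the two ends of the path to be roughly equal in energy, so it expected a central transition state. From that position it expected both hydrogens to be roughly midway in their transfer. C3-H3 should then be lengthened, and O6-H4 should still be somewhat long.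

What has to be known next is where the hydrogens stand at the saddle point. The calculation gives 1.29 Å for C8-H3 and 1.56 Å for O6-H4 and 1.58 Å for C3-H3 and 1.06 Å for O4-H4 at the transition state. For reference, it gives C3-H3 measuring 1.11 Å at the reactant end of the path, and for the new bond to oxygen it gives O6-H4 measuring 0.97 Å at the product end of the path.

How far has each bond changed? A convention comes in here: by bond order is meant the Wiberg bond order in the IAO basis, by charge the IAO charge, at B3LYP-D3(BJ)/def2-SVP. For the hydrogen that travels between the carbons, C3-H3 has made 69% of its change in bond order at the transition state, and C8-H3 has made 57% of its change in bond order. For the hydrogen that travels between the oxygens, O4-H4 has made 24% of its change in bond order, and O6-H4 has made 23% of its change in bond order. On the sequence of the two transfers, along the path C3-H3 changes before O6-H4, and along the path O4-H4 and O6-H4 change together. Over all four bonds, on average the four forming and breaking bonds stand at 43% of their change in bond order at the transition state.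

How high is the climb? A second convention is needed: unless something else is named, an energy here is an electronic energy at ωB97M-V/def2-TZVP on geometries from B3LYP-D3(BJ)/def2-SVP in the gas phase, and a barrier is counted from the minimum at the reactant end of the path. The calculation gives a 47.4 kcal/mol barrier in electronic energy above the minimum at the reactant end of the path at ωB97M-V/def2-TZVP//B3LYP-D3(BJ)/def2-SVP in the gas phase. Between the two ends it gives a reaction energy of -0.3 kcal/mol in electronic energy between the minima at the two ends of the path at ωB97M-V/def2-TZVP//B3LYP-D3(BJ)/def2-SVP in the gas phase.

Now the guesses, one at a time. On the carbon-hydrogen bond that breaks: the blind forecast of 1.35 Å for C3-H3 at the transition state came out 0.23 Å too short. On the oxygen-hydrogen bond that forms: the forecast of 1.25 Å for O6-H4 came out 0.31 Å too short. On the place of the saddle point along the path: the blind forecast that the transition state would be central holds: the transition state is central. On the energy: the blind forecast of 55.0 kcal/mol for the barrier in electronic energy above the minimum at the reactant end of the path at ωB97M-V/def2-TZVP//B3LYP-D3(BJ)/def2-SVP in the gas phase came out 7.6 kcal/mol too high.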